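`CC[C@@:4]1(C=O)[CH2:5][C:6](=O)[O:9]1`

The bonds that have to break are C5-C6 and C4-O9, and their atoms carry the same labels in the reaction as drawn: `CC[C@@:4]1(C=O)[CH2:5][C:6](=O)[O:9]1>>CC[C:4](C=O)=[CH2:5].O=[C:6]=[O:9]`. The step drawn here, read from left to right, is a loss of carbon dioxide from a beta-lactone ([2+2] cycloreversion to an alkene). The reactant `CC[C@@:4]1(C=O)[CH2:5][C:6](=O)[O:9]1` is built on a four-membered ring of three carbons and one oxygen. O9 is the ring oxygen, with single bonds to C4 and to C6. C6 is the carbonyl carbon of the lactone: it carries a second oxygen, outside the ring, by a double bond, and its other ring partner is C5. C5 is a ring methylene with two hydrogens, standing between C4 and C6. C4 is the ring carbon with no hydrogen on it. Its four partners are O9, C5, an ethyl group and an aldehyde group, and it is a stereocentre as drawn. All four ring bonds change in this step, and the outer oxygen stays on C6. C5-C6 breaks, C4-O9 breaks, and the ring opens into two molecules. Between the remaining ring neighbours, C5-C4 rises to a double bond and O9-C6 rises to a double bond. One fragment is `[CH2:5]=[C:4](C=O)CC`, with a new carbon-carbon double bond: C4 now bears that double bond, the ethyl group and the aldehyde group, and is a stereocentre no longer, while C5 is a methylene end. The other fragment is `O=[C:6]=[O:9]`, in which C6 bears two double bonds to oxygen, one of them to O9. Gas phase, electronic energies, barriers from the reactant at its lowest located minimum; the geometries come from B3LYP-D3(BJ)/def2-SVP. This step's barrier is 35.3 kcal/mol at B3LYP-D3(BJ)/def2-SVP and 32.7 kcal/mol at B3LYP-D3(BJ)/def2-TZVP: it moves by -2.6 kcal/mol. That move has a median of -3.1 kcal/mol in its class (166 steps computed alike) and runs from -3.9 kcal/mol to -2.3 kcal/mol in eight of ten: this step lies inside that span. In eight of ten or more of these steps the class's median, added to the barrier at B3LYP-D3(BJ)/def2-SVP, gave the barrier at B3LYP-D3(BJ)/def2-TZVP to within 0.8 kcal/mol: on a next step of the class computed alike allow for that much. This step's own sum, 32.2 kcal/mol, misses its barrier at B3LYP-D3(BJ)/def2-TZVP by 0.5 kcal/mol: within the allowance. This step's barrier is better taken from ωB97M-V/def2-TZVP, which on the same geometries gives 41.4 kcal/mol.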